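`[H]/N=[CH:5]\[C@H:9](C)C/[C:7](N)=[N:8]/N`

Let us draw the ring of four atoms in which everything happens: C9, C5, N8 and C7. In the reactant `[H]/N=[CH:5]\[C@H:9](C)C/[C:7](N)=[N:8]/N` only some of its edges are there. C5 is the imine carbon and it hangs on C9, the carbon that carries the methyl group. C7 is the amidine-like carbon, bonded to an amino group and drawn with a double bond to N8, and N8 carries a further amino group. A methylene group links C9 to C7.

Now the product, `[H]/N=[CH:5]\[N:8](N)[C@:7]1(N)C[C@H:9]1C`. C5 has left C9 and is attached to N8. C9 is joined to C7, and with the methylene bridge that closes a three-membered carbon ring. So we write the changes on the board. C9-C5 breaks. C5-N8 forms. C9-C7 forms. C7-N8 drops to a single bond. The imine group migrates across the ring from carbon to nitrogen, and the carbon it leaves picks up the carbon that the nitrogen was doubly bonded to.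

What is open? Where on the path does the transition state lie? Do the two new bonds change together or one after the other? And how high is the climb?

We need conventions to go on. For the bonding, bond orders are Wiberg bond orders in the IAO basis and charges are IAO charges. For the energies, the level is B3LYP-D3(BJ)/def2-SVP in the gas phase and the energies are given in electronic energy, unless something else is named; a barrier is counted from the minimum at the reactant end of the path.

We now walk from the reactant end toward the product end and stop in the middle of the stretch. There we look at three things in the molecule: how close C5 stands to N8, how much is left between C5 and its old partner C9, and whether C9 and C7 feel each other yet. In the calculation, at 50% of the stretch of the path in which the bonds change the electronic energy at B3LYP-D3(BJ)/def2-SVP in the gas phase is 72.2 kcal/mol above the minimum at the reactant end of the path, with C9-C7 at 2.21 Å (bond order 0.21), C5-N8 at 1.48 Å (0.90), C9-C5 at 2.32 Å (0.32).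

Where is the top from here? The computed path says that the transition state lies at 55% of the stretch of the path in which the bonds change. The saddle point gives a barrier in electronic energy above the minimum at the reactant end of the path at B3LYP-D3(BJ)/def2-SVP in the gas phase that comes to 72.7 kcal/mol. On the same geometries we also have a barrier in electronic energy above the minimum at the reactant end of the path at ωB97M-V/def2-TZVP//B3LYP-D3(BJ)/def2-SVP in the gas phase that comes to 80.1 kcal/mol.

Beyond the top, the thing to watch is the three-membered ring, so we keep our eyes on the distance between C9 and C7, with a side glance at what remains between C9 and C5. For this stop the optimised path has it that at 75% of the stretch of the path in which the bonds change the electronic energy at B3LYP-D3(BJ)/def2-SVP in the gas phase is 64.1 kcal/mol above the minimum at the reactant end of the path, with C9-C7 at 1.85 Å (bond order 0.69), C5-N8 at 1.45 Å (0.96), C9-C5 at 2.54 Å (0.06).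

That leaves the question of sequence for the two bonds that are made, and here along the path C9-C7 lags behind C5-N8.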